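`C/[C:7](=[CH:1]/[CH:3]=[N:5]/c1ccoc1)[O:4][SiH:2](C)C`

N5-Si2 has to be made and O4-Si2 has to be broken in `C/[C:7](=[CH:1]/[CH:3]=[N:5]/c1ccoc1)[O:4][SiH:2](C)C>>C[C:7](/[CH:1]=[CH:3]\[N:5](c1ccoc1)[SiH:2](C)C)=[O:4]`. As drawn, from left to right, this step is a 1,5-shift of a silyl group from oxygen to nitrogen.

On the left stands `C/[C:7](=[CH:1]/[CH:3]=[N:5]/c1ccoc1)[O:4][SiH:2](C)C`, a silyl enol ether whose open chain ends in an imine. The two ends of that chain are O4 and N5. Si2 is held by O4 on this side, and N5 carries a furan ring. The drawing has O4 and C3 on the same side of the C1-C7 double bond. The silicon group is dimethylsilyl, with a single hydrogen on Si2.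

On the right stands `C[C:7](=[O:4])/[CH:1]=[CH:3]\[N:5](c1ccoc1)[SiH:2](C)C`, a methyl ketone whose alkene carbon C3 carries the nitrogen. Si2 is held by N5 on this side, which gives N5 three single bonds, and O4 is now the ketone oxygen, with no silicon on it. Along the chain, C7-O4 rises to a double bond and C1-C7 drops to a single bond. Further along, C3-C1 rises to a double bond and N5-C3 drops to a single bond. The new C3-C1 double bond is drawn with C7 and N5 on the same side.

The level is B3LYP-D3(BJ)/def2-SVP in the gas phase, for geometries and harmonic frequencies too; for both reaction energies the reactant side's energy is taken off the product side's: a difference between the reactant and the product, each at its lowest located minimum; the class is one in which one molecule becomes another; each species counts as an ideal gas at 1 atm, 298.15 K. A correction of +0.6 kcal/mol leads from this step's reaction energy of 0.7 kcal/mol in electronic energy to 1.3 kcal/mol in free energy. +0.2 kcal/mol is the entropy term by itself: with the count of molecules unchanged, translation carries over and rotation nearly so; the remaining +0.4 kcal/mol of the correction comes from zero-point energy and thermal enthalpy. Whatever the class, over 14,077 computed steps in which one molecule becomes another, the largest with 26 non-hydrogen atoms, the middle one of the corrections is 0.0 kcal/mol; four in five stay between -1.7 kcal/mol and +2.8 kcal/mol; where no class is known, nothing is added to the electronic reaction energy; keep a margin of 2.8 kcal/mol. Within the class, over 66 counted steps, the correction has its median at +1.4 kcal/mol; +0.3 kcal/mol to +2.5 kcal/mol holds four of five; this step's own correction lies inside that range. The class's rule gives a further step's reaction energy in free energy as its electronic reaction energy plus 1.4 kcal/mol, give or take 1.1 kcal/mol, as far as that range reaches from the median; both margins are on the correction between the two kinds of energy, neither on the level's own error. Here the rule by the count of molecules leaves 0.7 kcal/mol as it stands, and the calculation gives 1.3 kcal/mol: a gap of 0.6 kcal/mol, inside that rule's margin of 2.8 kcal/mol. The class's rule on this step: 0.7 kcal/mol plus 1.4 kcal/mol gives 2.1 kcal/mol, 0.8 kcal/mol from the computed 1.3 kcal/mol, inside the class's margin of 1.1 kcal/mol; here the coarser rule comes nearer.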